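In `C[C:9](C)=[CH:5][CH2:3][O:7][S@:4](=O)c1ccccc1>>C[C:9](C)([CH:5]=[CH2:3])[S@@:4](=O)(c1ccccc1)=[O:7]`, which moves first, the cleavage of C3-O7 or the attachment of S4 to C9?

The step drawn here, read from left to right, is a [2,3] rearrangement of an allyl sulfinate to an allyl sulfone.

In the reactant, C9 bears two methyl groups and is double-bonded to C5. C5 is joined to the methylene carbon C3, which holds O7, and O7 is bonded to S4, which also carries a phenyl group and a second oxygen. The drawing demands that C9-S4 forms and C3-O7 breaks. Alongside these, C9-C5 drops to a single bond, while C5-C3 and O7-S4 each rise to a double bond. How long are the two key bonds at the saddle point, and how far has each come? Does electron density collect on O7 as it parts from C3?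

In the calculation, the reacting atoms C9, C5, C3, O7 and S4 form a ring of five atoms at the transition state, a saddle point with a single imaginary frequency of 300i cm-1. The optimised structure has 2.57 Å for C9-S4 and 2.05 Å for C3-O7 at the transition state. The two ends of the path supply the reference points, with C3-O7 at 1.44 Å at the reactant end of the path and C9-S4 at 1.88 Å at the product end of the path.

By bond order is meant the Wiberg bond order in the IAO basis, by charge the IAO charge, at B3LYP-D3(BJ)/def2-SVP. The saddle point carries a C9-S4 bond order of 0.18 at the transition state and a C3-O7 bond order of 0.37. Measured along each bond's own course, C3-O7 has made 61% of its change in bond order, and C9-S4 has made 25% of its change in bond order. Along the path C3-O7 changes before C9-S4. As for the motion across the saddle point, C3-O7 makes up 92% of the stretching of the two forming and breaking bonds in the imaginary mode.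

Where does this structure lie between reactant and product? The two forming and breaking bonds have made 43% of their change in bond order on average at the transition state. The saddle point is central, and the path has a single stage.

Now the electrons. O7 carries -0.57 e on O7 at the reactant end of the path and -0.75 e on O7 at the transition state. Its partner S4 carries 1.23 e on S4 at the reactant end of the path and 1.41 e on S4 at the transition state.

How high is the step, and where does it end? Read every energy as electronic energy at ωB97M-V/def2-TZVP on geometries from B3LYP-D3(BJ)/def2-SVP in the gas phase unless the sentence names something else, and every barrier as measured from the minimum at the reactant end of the path. The climb to the saddle point comes out as a barrier of 31.6 kcal/mol in electronic energy above the minimum at the reactant end of the path at ωB97M-V/def2-TZVP//B3LYP-D3(BJ)/def2-SVP in the gas phase. A continuum treatment of the surroundings offers one further comparison: at B3LYP-D3(BJ)/def2-SVP, in electronic energy, a conductor-like polarizable continuum model of acetonitrile in place of the gas phase lowers the barrier, counted from the reactant at its lowest located minimum, by 3.7 kcal/mol. The path ends at the sulfone with a reaction energy of -11.5 kcal/mol in electronic energy between the minima at the two ends of the path at ωB97M-V/def2-TZVP//B3LYP-D3(BJ)/def2-SVP in the gas phase.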